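Student: How high is the barrier for `C[N-:3][N+:8]#[C:1]C(F)(F)F.C/[CH:9]=[CH:6]/C1CCC1>>C[N:3]1[N:8]=[C:1](C(F)(F)F)[C@H:9](C)[C@H:6]1C1CCC1`, and what does its transition state look like?

Tutor: Let us take it slowly, beginning where a forecaster began, with nothing but the structures on the page. At first sight the forecaster thought that the trifluoromethyl group on C1 would make that carbon the more electrophilic end of the three-atom unit. Before following that thought further, read the drawing with me. N3 carries a methyl group and a formal negative charge. N8 carries a formal positive charge and is joined to C1 by a triple bond. On the other molecule, C9 carries a methyl group, C6 carries the cyclobutane ring, and a double bond joins the two.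

The step drawn here, read from left to right, is a 1,3-dipolar cycloaddition of a nitrile imine to an alkene. Partner A is `C[N-:3][N+:8]#[C:1]C(F)(F)F`, which bears C1, N3 and N8, and partner B is `C/[CH:9]=[CH:6]/C1CCC1`, which bears C6 and C9. Two bonds form, C1-C9 and N3-C6, so the atoms C1, N8, N3, C6 and C9 close a five-membered ring, C1-N8 drops to a double bond, and C9-C6 drops to a single bond.

Now back to the forecast. The forecaster reasoned that the stronger interaction should fall on C1-C9. It argued that C9 would be the easier carbon to reach, with its smaller methyl group. The forecaster expected N3 to trail, since it has to reach C6 with the cyclobutane ring attached. Both forming bonds should therefore be long at the transition state, with C1-C9 the shorter of the two. The forecaster judged partner B an ordinary alkene with no activating group, and it thought the barrier would be typical for such an alkene with a nitrile imine. It reasoned that substituents on both alkene carbons would raise that barrier somewhat, since neither end would have an easy approach. The forecaster expected a strongly exothermic ring closure, and it concluded that the transition state should be early.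

Now to the calculation. The path runs in one stage, and the saddle point on that path has a single imaginary frequency of 265i cm-1. How high does that saddle point stand? For the energies, the level is ωB97M-V/def2-TZVP//B3LYP-D3(BJ)/def2-SVP in the gas phase, the energies are given in electronic energy and a barrier is counted from the complex of the two partners, unless something else is named. On the geometries optimised at B3LYP-D3(BJ)/def2-SVP, the saddle point's and those of the minima on both sides, the barrier in electronic energy above the complex of the two partners in the gas phase comes to 9.0 kcal/mol at B3LYP-D3(BJ)/def2-SVP, 11.3 kcal/mol at M06-2X/6-311+G(d,p), 8.9 kcal/mol at PBE0-D3(BJ)/def2-TZVP, 11.0 kcal/mol at ωB97X-D/6-311+G(d,p) and 11.4 kcal/mol at ωB97M-V/def2-TZVP. The blind forecast of 13.0 kcal/mol for the barrier in electronic energy above the complex of the two partners at ωB97M-V/def2-TZVP//B3LYP-D3(BJ)/def2-SVP in the gas phase lies 1.6 kcal/mol over the calculated value and counts as a hit.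

Each partner pays a price for reaching the saddle point. The electronic distortion energy of partner B at B3LYP-D3(BJ)/def2-SVP in the gas phase, 4.1 kcal/mol, is smaller than that of partner A, 11.5 kcal/mol. Set against that cost stands an electronic interaction energy of -14.7 kcal/mol between the two distorted partners at the transition state at B3LYP-D3(BJ)/def2-SVP in the gas phase. The path then ends at the product, with a -70.3 kcal/mol reaction energy between the minima at the two ends of the path, in electronic energy at ωB97M-V/def2-TZVP//B3LYP-D3(BJ)/def2-SVP in the gas phase.

Let us turn to the geometry of the saddle point, one forming bond at a time. The optimised structure has a C1-C9 distance of 2.26 Å at the transition state. The forecast of 2.20 Å for C1-C9 is 0.06 Å shorter than the calculated value and counts as a hit. For the other forming bond, the calculation has an N3-C6 distance of 2.62 Å. The forecast of 2.45 Å for N3-C6 is 0.17 Å shorter than the calculated value. For comparison, the product end of the path has a C1-C9 distance of 1.51 Å at the product end of the path and an N3-C6 distance of 1.48 Å.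

There is also the flow of charge between the two partners to look at, and after it the question of how far the bonds have come. Here charges are IAO charges and bond orders are Wiberg bond orders in the IAO basis, at B3LYP-D3(BJ)/def2-SVP. Partner A has taken up 0.08 e of charge at the transition state, and partner B has given up 0.08 e of charge at the transition state. The bond order of C1-C9 at the transition state, 0.25, is larger than that of N3-C6, 0.15. The motion across the saddle point tells a related story: C1-C9 makes up 82% of the stretching of the two forming bonds in the imaginary mode. Along the path N3-C6 lags behind C1-C9. The two forming bonds have made 20% of their change in bond order on average at the transition state, with a synchronicity of 0.74 at the transition state. The blind forecast that the transition state would be early holds: the transition state is early.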